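What does it take to turn these two small molecules into one? Here is the step as drawn: `CC(C)(C)[C:6]#[CH:9].C[S:8][OH:1]>>CC(C)(C)/[CH:6]=[CH:9]/[S@:8](C)=[O:1]`. The step drawn here, read from left to right, is a syn addition of a sulfenic acid to an alkyne over five centres, giving the vinyl sulfoxide. Now name the players: partner A is `[CH:9]#[C:6]C(C)(C)C`, which bears C6 and C9, and partner B is `C[S:8][OH:1]`, which bears O1, H1 and S8.

Read the drawing with me. C6 carries the tert-butyl group, C9 carries its own hydrogen, and S8 carries a methyl group and O1. Two bonds must form, C6-H1 and C9-S8, and one must break, O1-H1. C6-C9 is a triple bond on the left and a double bond on the right, and S8-O1 goes from a single bond to a double bond. Do these changes happen in one go, or does the path pass through a stop on the way? The drawing leaves that open. The path has a single stage.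

Next, what does the saddle point look like? It has 1.44 Å for C6-H1 and 2.36 Å for C9-S8 and 1.17 Å for O1-H1 at the transition state. For comparison, the calculation has O1-H1 measuring 0.98 Å at the reactant end of the path.

How far has each bond come? A word on terms: by bond order is meant the Wiberg bond order in the IAO basis, by charge the IAO charge, at B3LYP-D3(BJ)/def2-SVP. Take the sulfur end: C9-S8 has made 45% of its change in bond order at the transition state. At the hydrogen, C6-H1 has made 37% of its change in bond order, and O1-H1 has made 38% of its change in bond order. What of the hydrogen's two bonds? At the transition state, O1-H1 and C6-H1 are about equally far along, and along the path O1-H1 and C6-H1 change together. Where does that put the saddle point between the two ends? The three forming and breaking bonds have made 40% of their change in bond order on average at the transition state, and this is a central transition state.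

Which partner gives electrons? Here partner B has given up 0.16 e of charge at the transition state, and partner A has taken up 0.16 e of charge at the transition state. S8 carries 0.32 e on S8 at the reactant end of the path and 0.63 e on S8 at the transition state.

Now the energy. Here the level is ωB97M-V/def2-TZVP//B3LYP-D3(BJ)/def2-SVP in the gas phase, energies are told in free energy (harmonic, 1 atm) and a barrier is measured from the complex of the two partners, save where something else is named. What does it cost to bend each partner into shape? In the calculation, the electronic distortion energy of partner B at B3LYP-D3(BJ)/def2-SVP in the gas phase, 19.9 kcal/mol, is larger than that of partner A, 18.1 kcal/mol. Against that stands an electronic interaction energy of -28.4 kcal/mol between the two distorted partners at the transition state at B3LYP-D3(BJ)/def2-SVP in the gas phase.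

How high is the step, then? The calculation gives a barrier that comes to 21.8 kcal/mol in free energy (harmonic, 1 atm) above the complex of the two partners at ωB97M-V/def2-TZVP//B3LYP-D3(BJ)/def2-SVP in the gas phase. And where does it end? The step closes with a -19.7 kcal/mol reaction energy in free energy (harmonic, 1 atm) between the minima at the two ends of the path at ωB97M-V/def2-TZVP//B3LYP-D3(BJ)/def2-SVP in the gas phase.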